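In `C[Si](C)(C)[C:7](=[O:1])[CH:5]=[C:2]=[O:4].[CH:8]#[CH:9]>>C[Si](C)(C)[c:7]1[o:1][cH:8][cH:9][c:2](=[O:4])[cH:5]1`, a trimethylsilyl group stands on C7, the carbon bonded to the reacting atom O1, and C5, the neighbour of C7, bears one hydrogen. As drawn, from left to right, this step is a [4+2] cycloaddition of an alpha-oxoketene with an alkyne to a 4H-pyran-4-one.

One molecule on the left is an open chain: silicon is bonded to C7, C7 is double-bonded to O1 and singly bonded to C5, C5 is double-bonded to C2, and C2 is double-bonded to O4. C2, the central carbon of the ketene unit, bears no hydrogen. The other molecule is acetylene, with C8 and C9 joined by a triple bond and one hydrogen on each carbon. The right side holds one molecule, with a six-membered ring of O1, C8, C9, C2, C5 and C7. Two bonds are new on the product side: O1-C8 joins the oxygen of the silyl ketone to one acetylene carbon, and C2-C9 joins the ketene carbon to the other. O1-C7 drops to a single bond, as does C5-C2, and C7-C5 rises to a double bond. C8-C9, a triple bond on the left, is a double bond on the right. No pair of atoms bonded on the left is separated on the right. Outside the ring, O4 stands on C2 as a carbonyl oxygen.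

Both levels are run on one set of geometries, from B3LYP-D3(BJ)/def2-SVP; electronic energies in the gas phase are used throughout; a reaction energy is the difference between the separate, relaxed molecules of the two sides. For this step the calculation gives a reaction energy of -63.7 kcal/mol at B3LYP/def2-SVP and of -68.7 kcal/mol at B3LYP-D3(BJ)/def2-SVP, a shift of -5.0 kcal/mol. In this class, with 277 steps counted, the shift has a median of -6.0 kcal/mol, eight of ten from -7.2 kcal/mol to -4.8 kcal/mol; among those counted, this step lies inside that span. For a further step in this class, its reaction energy at B3LYP/def2-SVP less 6.0 kcal/mol stands for the one at B3LYP-D3(BJ)/def2-SVP, allowing 1.2 kcal/mol, as far as that span reaches from the median; the margin is on the shift between the two levels alone, not on how accurate either level is. This step by the rule: -63.7 kcal/mol less 6.0 kcal/mol comes to -69.7 kcal/mol; at B3LYP-D3(BJ)/def2-SVP the calculation gives -68.7 kcal/mol, 1.0 kcal/mol away, inside the margin.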